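In the step `C=[CH:6][O:9][NH:2]N>>C=[CH:6][N@@H+:2](N)[O-:9]`, a vinyl group sits on O9 through C6, and O9 is bonded to N2, which carries one hydrogen and a terminal amino group. In this step, as in every member of its class, a carbon-nitrogen bond forms and a carbon-oxygen bond breaks; the members are steps that start from one molecule, all from two public data sets and recomputed here. The sorting looks at the changing bonds and at which of them share an atom, at nothing beyond in the molecule; the members hold up to 10 non-hydrogen atoms. The reactant is an unbranched chain of five non-hydrogen atoms: a methylene end, C6, O9, N2 and the amino nitrogen. A double bond joins the methylene end to C6, which bears one hydrogen and has O9 as its third neighbour. O9 has two neighbours, C6 and N2, and N2 has three: O9, the amino nitrogen and its hydrogen. No atom of the reactant carries a formal charge. The reacting atoms C6, O9 and N2 are connected in that order. C6-O9 breaks, and in the same step N2-C6 forms; the two bonds share C6, and the vinyl group ends up on the nitrogen next to the oxygen that held it. In the product N2 has four different substituents, the vinyl group, the amino group, a hydrogen and O9, and the drawing assigns it a definite configuration. N2 now bears a formal positive charge, and O9, with N2 as its sole neighbour, a formal negative charge. The geometries come from B3LYP-D3(BJ)/def2-SVP; the barriers, electronic energies in the gas phase, count from the minimum at the reactant end of the path. At B3LYP-D3(BJ)/def2-SVP this step's barrier is 59.6 kcal/mol, at ωB97M-V/def2-TZVP 57.1 kcal/mol: a move by -2.5 kcal/mol. That move has a median of -0.6 kcal/mol in its class (120 steps computed alike) and runs from -2.1 kcal/mol to +3.6 kcal/mol in eight of ten: this step lies under the lower end of that span. The class's median move, -0.6 kcal/mol, is smaller than the allowance, so it is the allowance that counts; what carries over to a next step computed alike is the barrier at B3LYP-D3(BJ)/def2-SVP plus the class's median, with an allowance of 4.2 kcal/mol, as an estimate of the barrier at ωB97M-V/def2-TZVP: of the steps counted, eight of ten or more bear that out. This step's own barriers, 59.6 kcal/mol at B3LYP-D3(BJ)/def2-SVP and 57.1 kcal/mol at ωB97M-V/def2-TZVP, differ by 2.5 kcal/mol; adding the median gives 59.0 kcal/mol and leaves 1.9 kcal/mol: within the allowance; the allowance is the longer of the span's two sides from the median, so a step beyond the end nearer the median can still lie within the allowance. This step is one of the 120 steps counted.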